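A: Which bonds have to be made and broken in `O=[S@:9]1[O:6][CH2:3][CH:8]=[CH:7][C@@H:4]1c1ncco1>>O=[S:9]=[O:6].c1coc(/[CH:4]=[CH:7]/[CH:8]=[CH2:3])n1`, and what stands on each side?

B: C4-S9 and C3-O6 are the two bonds that break, and the drawing joins no new pair of atoms. As drawn, from left to right, this step is a retro-hetero-Diels-Alder loss of sulfur dioxide from a sultine to a diene. On the left stands one molecule, a six-membered ring built from S9, O6, C3, C8, C7 and C4. S9 carries a further oxygen outside the ring, drawn with a double bond, and it is linked to C4 on one side and to O6 on the other. C3 is a methylene group between O6 and C8, and the ring's one carbon-carbon double bond lies between C7 and C8. C4 bears one hydrogen and an oxazole ring, attached through the oxazole carbon that lies between its nitrogen and its oxygen. S9 and C4 are both drawn as stereocentres. On the right stand two molecules. One is sulfur dioxide, in which O6-S9 rises to a double bond. The other is an open-chain diene, in which C4-C7 rises to a double bond, C8-C3 rises to a double bond, and C7-C8 drops to a single bond. The C4-C7 double bond is drawn trans, with the oxazole ring on C4 opposite C8, and C3 is the methylene end of the chain.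

The energies are electronic, in the gas phase; each reaction energy is taken between the separate, relaxed molecules of the two sides; both levels are run on one set of geometries, from B3LYP-D3(BJ)/def2-SVP. This step's reaction energy is 7.8 kcal/mol at B3LYP-D3(BJ)/def2-SVP and 2.8 kcal/mol at ωB97M-V/def2-TZVP: the reaction energy shifts by -5.0 kcal/mol. Over 326 counted steps of this class, the median shift is -5.8 kcal/mol and eight of ten fall between -6.9 kcal/mol and -4.1 kcal/mol; this step, one of those counted, lies inside that span. On a further step of the class, the reaction energy at ωB97M-V/def2-TZVP is estimated as the one at B3LYP-D3(BJ)/def2-SVP less 5.8 kcal/mol, with a margin of 1.7 kcal/mol, as far as that span reaches from the median; the margin is on the shift between the two levels alone, not on how accurate either level is. On this step: 7.8 kcal/mol less 5.8 kcal/mol gives 2.0 kcal/mol; the value computed at ωB97M-V/def2-TZVP is 2.8 kcal/mol, a gap of 0.8 kcal/mol, inside the margin.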